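A: We begin at the reactant end, where every bond stands as drawn. The reaction is `CC(=O)OC[S@:6](=O)[O:7][C:9](C)(C)[C:2]#[CH:8]>>CC(=O)OC[S:6](=O)([CH:8]=[C:2]=[C:9](C)C)=[O:7]`.

B: Read the left side for me.

A: S6 carries a terminal oxygen, the acetoxymethyl group and O7. O7 is bonded to C9, which bears two methyl groups and C2. C2 is triply bonded to the terminal carbon C8, which holds one hydrogen.

B: And the right side?

A: S6 now holds C8 directly, and O7 has become a second terminal oxygen on sulfur. C8, C2 and C9 make up a chain of cumulated double bonds, with the two methyl groups on C9. The acetoxymethyl group stands on S6 on both sides of the arrow. The step drawn here, read from left to right, is a [2,3] rearrangement of a propargyl sulfinate to an allenyl sulfone.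

B: So C8-S6 forms and C9-O7 breaks.

A: The reacting atoms are S6, O7, C9, C2 and C8. At the transition state they form a ring of five atoms.

B: We need the terms for energies and bond orders before we walk the path.

A: What follows is electronic energy at B3LYP-D3(BJ)/def2-SVP in the gas phase, with each barrier counted from the minimum at the reactant end of the path, wherever nothing else is named. The charges are IAO charges and the bond orders are of Wiberg's kind, in the IAO basis.

B: Take C8-S6 and C9-O7 on the climb.

A: Once 25% of the stretch of the path in which the bonds change lies behind, the electronic energy at B3LYP-D3(BJ)/def2-SVP in the gas phase has come to 27.3 kcal/mol above the minimum at the reactant end of the path; C8-S6 measures 2.49 Å (bond order 0.15), C9-O7 measures 1.78 Å (0.61).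

B: Where does the transition state lie?

A: 37% of the stretch of the path in which the bonds change lies before the transition state.

B: How high is it?

A: The calculation gives a barrier of 29.2 kcal/mol at B3LYP-D3(BJ)/def2-SVP in the gas phase, in electronic energy, above the minimum at the reactant end of the path. Beside it stands a barrier of 29.4 kcal/mol at ωB97M-V/def2-TZVP//B3LYP-D3(BJ)/def2-SVP in the gas phase, in electronic energy, above the minimum at the reactant end of the path.

B: Which of the two bonds has come further at that saddle point?

A: At the transition state, C8-S6 is less advanced than C9-O7.

B: How far have the two bonds changed there?

A: At the transition state the two forming and breaking bonds stand, on average, at 43% of their change in bond order; under 40% counts as early and over 60% as late, so it is central; the per cent of the stretch measures something else, the place on the way.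

B: Do the bonds change together or one after the other?

A: Along the path C8-S6 lags behind C9-O7. The path has a single stage.

B: At which point of the stretch does each bond reach the middle of its change?

A: C9-O7 is half changed at 35% of the stretch of the path in which the bonds change, and C8-S6 is half changed at 52% of that stretch.

B: How do C8-S6 and C9-O7 stand past the saddle point?

A: Once 99% of the stretch of the path in which the bonds change lies behind, the electronic energy at B3LYP-D3(BJ)/def2-SVP in the gas phase has come to 10.7 kcal/mol above the minimum at the reactant end of the path; C8-S6 measures 1.87 Å (bond order 0.71), C9-O7 measures 2.45 Å (0.04). The point at 99% of that stretch is not the path's end: its energy stands 12.7 kcal/mol above the minimum at the product end of the path. The step has a -2.0 kcal/mol reaction energy at B3LYP-D3(BJ)/def2-SVP in the gas phase, in electronic energy, between the minima at the two ends of the path. The def2-SVP basis is too small for the bonds of oxidised sulfur. On the same geometries the more reliable ωB97M-V/def2-TZVP gives this step a reaction energy of -13.3 kcal/mol.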